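`CCC(=O)[C:6]1=[C:9](C)[CH2:5][S:8](=O)(=O)[CH2:2]1`

The question is what changing the group on C6 from propanoyl to methoxy does to the barrier for loss of sulfur dioxide, and what it does to the transition state.

The two reactants, `CCC(=O)[C:6]1=[C:9](C)[CH2:5][S:8](=O)(=O)[CH2:2]1` for the propanoyl member and `CO[C:6]1=[C:9](C)[CH2:5][S:8](=O)(=O)[CH2:2]1` for the methoxy member, are each a ring of five atoms. S8 carries two oxygens and is bonded to the methylene carbons C2 and C5. C6 and C9 share the ring double bond, C9 carries a methyl group, and C6 carries the group that varies. The varied group stands on C6, an atom with no bond to sulfur, and C6 is bonded to C2, an atom that loses its bond to S8. Two bonds break, C5-S8 and C2-S8. C5-C9 and C6-C2 rise to double bonds, and C9-C6 drops to a single bond. The products are the diene `C=C(C)C(=C)C(=O)CC` or `C=C(C)C(=C)OC` and sulfur dioxide, `O=S=O`.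

From the structures alone, the forecaster reasoned that the carbon fragment would act as an electron donor toward the departing sulfur dioxide. It reasoned that a methoxy group on C6 would donate into the ring double bond and make that fragment a better donor. It expected the propanoyl group to draw density out of the double bond and to make the fragment a poorer donor. The forecaster concluded that the methoxy member would have the lower barrier. It also guessed the size of the gap between the two barriers.

For the energies, barriers are counted from the reactant at its lowest located minimum; unless something else is named they are given in electronic energy, in the gas phase, at ωB97M-V/def2-TZVP//B3LYP-D3(BJ)/def2-SVP. The blind forecast that the methoxy member would have the lower barrier holds: the barrier in electronic energy above the reactant at its lowest located minimum at ωB97M-V/def2-TZVP//B3LYP-D3(BJ)/def2-SVP in the gas phase for the methoxy member, 31.4 kcal/mol, is lower than that for the propanoyl member, 35.0 kcal/mol. The blind forecast of 2.0 kcal/mol for the gap by which the methoxy member would lie below the other, both barriers taken in electronic energy above the reactant at its lowest located minimum at ωB97M-V/def2-TZVP//B3LYP-D3(BJ)/def2-SVP in the gas phase, came out 1.6 kcal/mol too small, which counts as a hit. In the calculation, the barrier in electronic energy above the reactant at its lowest located minimum at ωB97M-V/def2-TZVP//B3LYP-D3(BJ)/def2-SVP in the gas phase of the propanoyl member lies 3.6 kcal/mol above that of the methoxy member.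

Turning to the transition states, bond orders are Wiberg bond orders in the IAO basis and charges are IAO charges, at B3LYP-D3(BJ)/def2-SVP. C6 is bonded to C2, and the bond to ask about now is C2-S8. C2-S8 at the transition state of the methoxy member, 2.08 Å, is shorter than that bond at the transition state of the propanoyl member, 2.21 Å. The next bond is C5-S8, which joins sulfur to the methylene carbon beside C9. C5-S8 at the transition state of the methoxy member, 2.36 Å, is shorter than that bond at the transition state of the propanoyl member, 2.44 Å. Each member's two bonds can also be set against each other. C2-S8 at the transition state of the methoxy member, 2.08 Å, is shorter than C5-S8, 2.36 Å, and C5-S8 at the transition state of the propanoyl member, 2.44 Å, is longer than C2-S8, 2.21 Å. On the place of the saddle point along the path, the transition state is central in both members.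

The charges on the three atoms that lose bonds come next. At the carbon beside the varied group, the charge on C2 at the transition state of the methoxy member, -0.42 e, is more negative than that at the transition state of the propanoyl member, -0.33 e. At the other methylene carbon, the charge on C5 at the transition state of the methoxy member, -0.31 e, and that at the transition state of the propanoyl member, -0.31 e, are about the same. At the sulfur atom, the charge on S8 at the transition state of the propanoyl member, 1.52 e, is more negative than that at the transition state of the methoxy member, 1.56 e.

The step ends at the diene and sulfur dioxide, and there the reaction energy in electronic energy between the separate, relaxed molecules of the two sides at ωB97M-V/def2-TZVP//B3LYP-D3(BJ)/def2-SVP in the gas phase for the propanoyl member, 20.0 kcal/mol, is higher than that for the methoxy member, 14.5 kcal/mol. A second comparison of the barriers uses the level of the geometries: the barrier in electronic energy above the reactant at its lowest located minimum at B3LYP-D3(BJ)/def2-SVP in the gas phase for the methoxy member, 17.9 kcal/mol, is lower than that for the propanoyl member, 21.1 kcal/mol.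

Does the barrier go along with the C5-S8 distance at the transition state?

In this pair the lower barrier in electronic energy above the reactant at its lowest located minimum at ωB97M-V/def2-TZVP//B3LYP-D3(BJ)/def2-SVP in the gas phase goes with the shorter C5-S8 distance at the transition state.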